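The 4-chlorophenyl member: `Clc1ccc([C:4]#[N+:6][O-:5])cc1.c1cncc([CH:2]=[CH2:7])c1>>Clc1ccc([C:4]2=[N:6][O:5][CH2:7][C@H:2]2c2cccnc2)cc1`. The methyl member: `C[C:4]#[N+:6][O-:5].c1cncc([CH:2]=[CH2:7])c1>>C[C:4]1=[N:6][O:5][CH2:7][C@H:2]1c1cccnc1`. Read from left to right, both reactions drawn here are of one class: each is a 1,3-dipolar cycloaddition of a nitrile oxide to an alkene.

Same in both reactions: the alkene `[CH2:7]=[CH:2]c1cccnc1`, a pyridine ring carrying a vinyl group. C2 is the alkene carbon bonded to that ring, and C7 is the methylene end. Also the same is the reacting chain of the nitrile oxide: C4, N6 and O5 in a row, with a triple bond C4-N6, a formal plus charge on N6 and a formal minus charge on O5. Two bonds form in both reactions: C4-C2 and O5-C7. No bond breaks as drawn. C2-C7 drops to a single bond, and C4-N6 drops to a double bond.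

The one group that changes sits directly on C4, an atom that gains a bond. In the 4-chlorophenyl member, `[O-:5][N+:6]#[C:4]c1ccc(Cl)cc1`, C4 carries a benzene ring with a chlorine on the ring position across from C4. In the methyl member, `C[C:4]#[N+:6][O-:5]`, C4 carries a methyl group.

The products are `Clc1ccc([C:4]2=[N:6][O:5][CH2:7][C@H:2]2c2cccnc2)cc1` for the 4-chlorophenyl member and `C[C:4]1=[N:6][O:5][CH2:7][C@H:2]1c1cccnc1` for the methyl member. Each holds a neutral ring of five atoms. Going round it: C4, N6, O5, C7, C2, and back to C4. C2 keeps the pyridine ring, drawn as a stereocentre, and C4 keeps the changed group.

For either member a barrier is the height above the separated molecules; the energies in both media rest on the geometries optimised in the gas phase; which barrier is the lower is said only for gaps over 1.0 kcal/mol; the barriers are told in electronic energy, all of them at B3LYP-D3(BJ)/def2-SVP. The 4-chlorophenyl member's barrier stands at 8.0 kcal/mol and the methyl member's at 9.0 kcal/mol in the gas phase, a gap of 1.0 kcal/mol: too close to call. In a conductor-like polarizable continuum model of toluene the calculation gives 8.9 kcal/mol for the 4-chlorophenyl member and 10.2 kcal/mol for the methyl member: the two lie 1.3 kcal/mol apart, and the 4-chlorophenyl member has the lower barrier. Between the gas phase and the conductor-like model of toluene the two barriers move by +0.9 kcal/mol (the 4-chlorophenyl member) and +1.2 kcal/mol (the methyl member); with its sign, as the methyl member's barrier less the 4-chlorophenyl member's, the gap reads +1.0 kcal/mol and then +1.3 kcal/mol: a move of 0.3 kcal/mol. With 781 pairs of 884 reactions of this class counted, the same change of medium moves a barrier by 0.9 kcal/mol in the median and a pair's gap by 0.2 kcal/mol, sizes without sign; eight of ten gaps move by 0.4 kcal/mol or less; of the 445 pairs whose gap is called in the gas phase, the order is kept in the conductor-like model of toluene by 420, turned round by none and too close to call for 25; the count holds this pair too. Should a further pair of this class come up, take the gap in the gas phase as the estimate of the gap in the conductor-like model of toluene, usually to within 0.4 kcal/mol; a barrier by itself moves by 0.9 kcal/mol in the median, at least twice as far as a gap (0.2 kcal/mol); these numbers leave aside how near the continuum model comes to the truth. Here the gap moves by 0.3 kcal/mol and so lies within the 0.4 kcal/mol that eight of ten keep; too close to call in the gas phase, the pair's order is called in the conductor-like model of toluene: the 4-chlorophenyl member has the lower barrier.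

How often such an estimate holds was counted on some computed cases of the class; for further cases it may hold less often.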